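Which groups sit on or next to the reacting atoms in `C[C:4](Cl)=[C:9]=O.CC(C)[C:1](C)=[C:5]=O>>CC(C)[C@@:1]1(C)[C:9](=O)[C@:4](C)(Cl)[C:5]1=O`? In `C[C:4](Cl)=[C:9]=O`, C4 carries a chlorine atom and a methyl group and is double-bonded to C9, and C9 is double-bonded to its oxygen. In `CC(C)[C:1](C)=[C:5]=O`, C1 carries a methyl group and an isopropyl group and is double-bonded to C5, and C5 is double-bonded to its oxygen. Neither C1 nor C4 bears a hydrogen. The isopropyl group is attached to C1 through its central carbon, which holds two methyl groups and stands next to the reacting atom.

As drawn, from left to right, this step is a [2+2] cycloaddition of two ketenes to a cyclobutane-1,3-dione.

Which atoms meet? Two bonds form, C4-C5 and C9-C1. Each joins the substituted end of one molecule to the central carbon of the other.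

What becomes of the double bonds between the carbon atoms? C4-C9 drops to a single bond, and C1-C5 drops to a single bond. The carbon-oxygen double bonds at C5 and C9 stand in the product as they stood in the reactants, and no bond is drawn as broken.

What does the product look like? `CC(C)[C@@:1]1(C)[C:9](=O)[C@:4](C)(Cl)[C:5]1=O` holds a four-membered ring of carbon atoms, in the sequence C1, C9, C4, C5. C1 and C4 stand opposite each other in that ring with no bond between them, and C5 and C9 stand opposite each other in the same way. The two ring carbonyl groups therefore alternate with the two carbons that bear the substituents. C1 keeps its methyl and isopropyl groups, and C4 keeps its chlorine atom and methyl group. Both C1 and C4 are drawn with a defined configuration.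

Where do the reacting ends differ as drawn? C4 holds a chlorine atom where C1 holds an isopropyl group, and each holds a methyl group. In the reactants, C5 and C9 each hold one oxygen atom and one carbon neighbour. C4-C5 links the chlorine-bearing carbon to the central carbon of the molecule with the isopropyl group, and C9-C1 links the isopropyl-bearing carbon to the central carbon of the molecule with the chlorine atom.

A bond's progress is the share made of its change in Wiberg bond order from end to end of the path; the energies, electronic, in the gas phase, at B3LYP-D3(BJ)/def2-SVP, count from the complex of the two partners. 23.6 kcal/mol is the barrier, -29.5 kcal/mol the reaction energy. The saddle point in numbers: C4-C5 1.85 Å (bond order 0.53) and C9-C1 2.89 Å (bond order 0.07).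

On the mean the two forming bonds have come 33% of their way at the saddle point; the 68 steps of its class computed alike show a median of 39%, eight of ten between 29% and 47%: this step lies inside that span. These steps split at their median reaction energy, -27.8 kcal/mol: the more downhill half has its saddle points at a median of 33%, the other half at 43%: in this class the bonds have come less far at the saddle points of the more downhill steps; this step is of the more downhill half. Three classes, computed alike and ordered by their median reaction energies, each with that median and, behind it, the median of how far the bonds have come at its saddle points: a 1,3-dipolar cycloaddition of a nitrile imine to an alkene, 273 steps: -56.0 kcal/mol, 23%; this step's class, 68 steps: -27.8 kcal/mol, 39%; a 1,3-shift of a silyl group from nitrogen to oxygen, 46 steps: +9.2 kcal/mol, 51%.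

In 99 of every 100 steps of this step's class the bond that stands in C4-C5's place is further along at the saddle point than the one in C9-C1's, in 1 the other way round; in 0 the two are level or no call can be made; in this step C4-C5 is the further along. On a next step of this step's class allow for 10 points to either side of the class's median: eight of ten or more of its steps lie within that; less far the more downhill that next step is.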